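In `CO[C@@H:5]1[CH2:1][C:4](C(F)(F)F)=[N:7]1>>CO/[CH:5]=[N:7]\[C:4](C(F)(F)F)=[CH2:1]`, one bond has to break: C1-C5. No pair of atoms that stood apart forms a new bond. The other changes run round the ring as drawn: C1-C4 rises to a double bond, N7-C5 rises to a double bond, and C4-N7 drops to a single bond. The reactant is a ring of four atoms, with the methoxy group on C5 and the trifluoromethyl group on C4. The product is an open chain that ends in a methylene group, C1, and both groups stay on their carbons.

The step drawn here, read from left to right, is a four-electron ring opening of a 1-azetine.

What does it cost to reach the saddle point between these two structures, and is that cost one number or several? Which kind of energy is quoted, from which zero, at which level and in which medium? A figure means nothing until these are named.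

Unless something else is named, an energy here is an electronic energy at ωB97M-V/def2-TZVP on geometries from B3LYP-D3(BJ)/def2-SVP in the gas phase, and a barrier is counted from the reactant at its lowest located minimum. On that footing, the ring opening faces a 38.4 kcal/mol barrier in electronic energy above the reactant at its lowest located minimum at ωB97M-V/def2-TZVP//B3LYP-D3(BJ)/def2-SVP in the gas phase.

What becomes of this figure when the bare electronic energy gives way to other kinds of energy? The ladder starts with a 36.9 kcal/mol barrier in electronic energy with zero-point energy above the reactant at its lowest located minimum at ωB97M-V/def2-TZVP//B3LYP-D3(BJ)/def2-SVP in the gas phase. Its next rung is a 36.7 kcal/mol barrier in enthalpy above the reactant at its lowest located minimum at ωB97M-V/def2-TZVP//B3LYP-D3(BJ)/def2-SVP in the gas phase. Then comes a 36.8 kcal/mol barrier in free energy (harmonic, 1 atm) above the reactant at its lowest located minimum at ωB97M-V/def2-TZVP//B3LYP-D3(BJ)/def2-SVP in the gas phase. The treatment of the low modes enters with a 37.0 kcal/mol barrier in free energy (low modes after Grimme, 1 atm) above the reactant at its lowest located minimum at ωB97M-V/def2-TZVP//B3LYP-D3(BJ)/def2-SVP in the gas phase.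

One choice remains on this ladder. The standard state of a dissolved species is the fixed reference concentration at which its free energy is quoted. With that reference, the harmonic treatment gives a 36.8 kcal/mol barrier in free energy (harmonic, 1 M) above the reactant at its lowest located minimum at ωB97M-V/def2-TZVP//B3LYP-D3(BJ)/def2-SVP in the gas phase. The low-mode treatment closes the ladder with a 37.0 kcal/mol barrier in free energy (low modes after Grimme, 1 M) above the reactant at its lowest located minimum at ωB97M-V/def2-TZVP//B3LYP-D3(BJ)/def2-SVP in the gas phase.

What does the choice of method do when the structures stay untouched? With the saddle point and the minima on both sides kept as optimised at B3LYP-D3(BJ)/def2-SVP, the barrier in electronic energy above the reactant at its lowest located minimum in the gas phase comes to 33.8 kcal/mol at B3LYP-D3(BJ)/def2-SVP, 34.0 kcal/mol at B3LYP-D3(BJ)/def2-TZVP, 37.1 kcal/mol at PBE0-D3(BJ)/def2-TZVP, 39.4 kcal/mol at ωB97X-D/6-311+G(d,p) and 38.4 kcal/mol at ωB97M-V/def2-TZVP.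

How does each of these stand against the level that produced the geometries? For the larger basis, in electronic energy in the gas phase, the change from B3LYP-D3(BJ)/def2-SVP to B3LYP-D3(BJ)/def2-TZVP//B3LYP-D3(BJ)/def2-SVP moves the barrier, counted from the reactant at its lowest located minimum, by 0.2 kcal/mol, which counts as about the same. For the next functional, in electronic energy in the gas phase, the change from B3LYP-D3(BJ)/def2-SVP to PBE0-D3(BJ)/def2-TZVP//B3LYP-D3(BJ)/def2-SVP raises the barrier, counted from the reactant at its lowest located minimum, by 3.3 kcal/mol. The remaining comparison runs as follows: in electronic energy in the gas phase, the change from B3LYP-D3(BJ)/def2-SVP to ωB97X-D/6-311+G(d,p)//B3LYP-D3(BJ)/def2-SVP raises the barrier, counted from the reactant at its lowest located minimum, by 5.6 kcal/mol.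

Does a continuum around the molecule move the barrier? Here is the case of the polar medium: going from the gas phase to a conductor-like polarizable continuum model of acetonitrile at B3LYP-D3(BJ)/def2-SVP, in electronic energy, moves the barrier, counted from the reactant at its lowest located minimum, by 0.2 kcal/mol, which counts as about the same. Next, going from the gas phase to a conductor-like polarizable continuum model of toluene at B3LYP-D3(BJ)/def2-SVP, in electronic energy, moves the barrier, counted from the reactant at its lowest located minimum, by 0.1 kcal/mol, which counts as about the same. With the third continuum, going from the gas phase to the SMD (solvation model based on density) continuum model of toluene at B3LYP-D3(BJ)/def2-SVP, in electronic energy, moves the barrier, counted from the reactant at its lowest located minimum, by 1.0 kcal/mol, which counts as about the same.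

Where does the opened chain stand against the ring? The step shows a reaction energy in electronic energy between the minima at the two ends of the path at B3LYP-D3(BJ)/def2-SVP in the gas phase that comes to -16.8 kcal/mol. The ring opening has a reaction energy in electronic energy between the minima at the two ends of the path at ωB97M-V/def2-TZVP//B3LYP-D3(BJ)/def2-SVP in the gas phase that comes to -10.4 kcal/mol.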